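Notes for later, the step as drawn: `s1c2c(c(C)c(Cl)nn2)c(N)c1C(=O)NC1CN(C1)c1c([c:6](nc(n1)C)[Cl:2])C.c1(cc[c:9](cc1)[O-:3])F>>c12nnc(Cl)c(c2c(N)c(C(=O)NC2CN(c3nc(n[c:6](c3C)[O:3][c:9]3ccc(cc3)F)C)C2)s1)C.[Cl-:2]`.

The forecaster thought that the two ring nitrogens should activate C6. It also thought that the azetidine nitrogen and the methyl groups would push electron density into that ring. The forecaster concluded that this ring should be a rather poor electrophile.

The change drawn is an attack of an anionic nucleophile on a halogen-bearing aromatic carbon.

The substrate carries Cl2 on C6, a carbon of a six-membered ring with two nitrogens. The 4-fluorophenoxide brings O3, the atom with the formal negative charge, bonded to C9. As drawn, C6-O3 forms and C6-Cl2 breaks, and chloride is the second product.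

How high should the barrier be? In the gas phase the anion was expected to hold onto the amide hydrogen or the amino hydrogens elsewhere on the molecule. Reaching C6 would mean giving up some or all of that binding, and that loss should raise the barrier. The forecaster assumed a small entropy loss because the partners should be associated beforehand; tightening should add a little. The forecaster concluded that the lost binding and the deactivated ring should together fix the height of the barrier.

And the geometry? The forecaster reasoned that chloride should leave easily and that the ring should offer weak stabilisation, so no deep addition intermediate should appear. It pictured a single concerted event with a fairly advanced addition component. The forecaster inferred that C6-O3 should be substantially formed at the saddle point, and that C6-Cl2 should be stretched moderately beyond its normal length.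

Now the calculation. A neural network potential named OrbMol v2 produced coordinates and energies. For everything below, gas-phase free energy (298 K and 1 atm, low modes treated after Grimme) is meant, measured from the complex of both partners.

The step comes out with an 18.6 kcal/mol barrier. The blind forecast of 23.0 kcal/mol for the barrier proved 4.4 kcal/mol too high. For the step as a whole, the computation finds a reaction energy of -30.9 kcal/mol from one end of the path to the other, the products staying together as one complex. The barrier is counted from a single conformer and arrangement of the partners, and a lower one is not ruled out.

On to the incoming oxygen. The optimised saddle point has a C6-O3 distance of 1.81 Å at the saddle. The forecast of 1.85 Å for C6-O3 was 0.04 Å too long. The product has a C6-O3 distance of 1.37 Å in the path's last minimum.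

The charges and the Wiberg bond orders are those of GFN2-xTB. The saddle point carries a bond order of 0.45 for C6-O3 at the saddle point, beside a bond order of 0.88 for C6-Cl2. On the 4-fluorophenoxide side, the same picture has a bond order of 1.20 for C9-O3. The substrate has taken up electron density at the transition state, and the 4-fluorophenoxide has given up electron density at the saddle point.

Last, the chlorine. The reactant has C6-Cl2 of length 1.75 Å in the path's first minimum, and the saddle point has C6-Cl2 measuring 1.80 Å at the saddle. The forecast of 2.10 Å for C6-Cl2 came out 0.30 Å too long. The potential was fitted to ωB97M-V in def2-TZVPD. To agree with DFT on similar steps, the energy of the saddle point was lowered by three tenths of a kcal/mol.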